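As drawn, the dipole `C[C:2]#[N+:4][O-:5]` carries a methyl group on C2, which is joined to N4, and N4 to the formally negative O5. The alkene `[CH2:3]=[C:9](Cl)C=O` has a chlorine atom and an aldehyde group on C9, while C3 is a plain methylene end. In the product `C[C:2]1=[N:4][O:5][CH2:3][C@@:9]1(Cl)C=O` a five-membered ring has closed. C2-C9 forms and O5-C3 forms, and C9 becomes a quaternary centre bearing chlorine, the aldehyde group and two ring atoms. The reacting atoms form a ring of five atoms at the transition state, and the path treated is the one with the aldehyde carbonyl group s-trans to the reacting C3-C9 double bond.

The forecaster reasoned that the aldehyde group on C9 should bring the empty orbital of the alkene down and that the barrier should come down with it. It thought that the chlorine would add some further withdrawal, but that it would also get in the way at the carbon that must bind C2. For the reaction energy, the forecaster argued that trading pi bonds for two new sigma bonds should release much energy. It expected this release to be tempered by the lost conjugation between alkene and aldehyde.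

One convention is needed to begin with: energies are given in electronic energy at ωB97M-V/def2-TZVP//B3LYP-D3(BJ)/def2-SVP in the gas phase, unless something else is named, and a barrier is counted from the separated molecules. For this saddle point the calculation finds a barrier in electronic energy above the separated molecules at ωB97M-V/def2-TZVP//B3LYP-D3(BJ)/def2-SVP in the gas phase that comes to 9.8 kcal/mol. On the height of the climb, the blind forecast of 10.0 kcal/mol for the barrier in electronic energy above the separated molecules at ωB97M-V/def2-TZVP//B3LYP-D3(BJ)/def2-SVP in the gas phase was 0.2 kcal/mol too high, which counts as a hit. The ring closure itself comes with a -44.8 kcal/mol reaction energy in electronic energy between the separate, relaxed molecules of the two sides at ωB97M-V/def2-TZVP//B3LYP-D3(BJ)/def2-SVP in the gas phase. The blind forecast of -41.0 kcal/mol for the reaction energy in electronic energy between the separate, relaxed molecules of the two sides at ωB97M-V/def2-TZVP//B3LYP-D3(BJ)/def2-SVP in the gas phase was 3.8 kcal/mol too high.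

The same saddle point can be quoted in other kinds of energy. With the vibrational ground state included, one obtains a barrier in electronic energy with zero-point energy above the separated molecules at ωB97M-V/def2-TZVP//B3LYP-D3(BJ)/def2-SVP in the gas phase that comes to 10.9 kcal/mol. The enthalpy of activation is the difference in heat content between the transition state and its reference, thermal contributions included. Here it appears as a barrier in enthalpy above the separated molecules at ωB97M-V/def2-TZVP//B3LYP-D3(BJ)/def2-SVP in the gas phase that comes to 10.1 kcal/mol. The next kind of energy yields a barrier in free energy (harmonic, 1 atm) above the separated molecules at ωB97M-V/def2-TZVP//B3LYP-D3(BJ)/def2-SVP in the gas phase that comes to 22.6 kcal/mol. As a shift, going from electronic energy to free energy (harmonic, 1 atm) at B3LYP-D3(BJ)/def2-SVP in the gas phase raises the barrier, counted from the separated molecules, by 12.7 kcal/mol. Treating the low modes differently leads to a barrier in free energy (low modes after Grimme, 1 atm) above the separated molecules at ωB97M-V/def2-TZVP//B3LYP-D3(BJ)/def2-SVP in the gas phase that comes to 23.1 kcal/mol. A change of standard state to the harmonic value leaves a barrier in free energy (harmonic, 1 M) above the separated molecules at ωB97M-V/def2-TZVP//B3LYP-D3(BJ)/def2-SVP in the gas phase that comes to 20.7 kcal/mol.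

There remains the starting point of the count. The two partners form a complex on their way to the saddle point, and from it the optimised structures give a barrier in electronic energy above the complex of the two partners at ωB97M-V/def2-TZVP//B3LYP-D3(BJ)/def2-SVP in the gas phase that comes to 17.1 kcal/mol. From that same zero the step has a barrier in free energy (harmonic, 1 M) above the complex of the two partners at ωB97M-V/def2-TZVP//B3LYP-D3(BJ)/def2-SVP in the gas phase that comes to 19.4 kcal/mol. As for the distance between the two zeros, counted from the complex of the two partners the barrier in electronic energy at B3LYP-D3(BJ)/def2-SVP in the gas phase is 9.2 kcal/mol higher than counted from the separated molecules. One caution: in a basis of this size each partner borrows the other's basis functions once the two are close, which lowers the complex and the transition state by a few kcal/mol against the separated molecules (basis-set superposition).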